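Bonds to make and break, reading `C[S:8][O:2][C@@H:7](C)[C:5]#[C:9]C#N>>C[S@:8](=[O:2])[C:9](C#N)=[C:5]=[CH:7]C`: C9-S8 forms and C7-O2 breaks. As drawn, from left to right, this step is a [2,3]-sigmatropic rearrangement of a propargylic sulfenate to an allenyl sulfoxide. The reactant is an open chain. S8 carries a methyl group and is bonded to O2, and O2 is bonded to C7. C7 is a stereocentre as drawn, with a hydrogen, a methyl group and C5 on it. C5 is triply bonded to C9, and C9 bears a cyano group. At the saddle point the reacting atoms S8, O2, C7, C5 and C9 form a ring of five atoms. In the product, O2-S8 rises to a double bond, C5-C7 rises to a double bond, and C9-C5 is a double bond where the reactant has a triple one. S8 is now a stereocentre as drawn, with O2, C9 and its methyl group on it; C9 and C7 are the two ends of the allene, C9 with the cyano group, C7 with a hydrogen and a methyl group. Barriers from the reactant at its lowest located minimum, in electronic energy, in the gas phase, on geometries optimised at B3LYP-D3(BJ)/def2-SVP. This step's barrier is 19.8 kcal/mol at B3LYP-D3(BJ)/def2-SVP and 13.7 kcal/mol at B3LYP-D3(BJ)/def2-TZVP: it moves by -6.1 kcal/mol. That move has a median of -5.2 kcal/mol in its class (138 steps computed alike) and runs from -6.1 kcal/mol to -4.3 kcal/mol in eight of ten: this step lies at the lower edge of that span. The barrier at B3LYP-D3(BJ)/def2-SVP with the class's median added came within 0.9 kcal/mol of the barrier at B3LYP-D3(BJ)/def2-TZVP in eight of ten or more of these steps: allow for as much on a next step of the class. With no median added, this step's two barriers, 19.8 kcal/mol and 13.7 kcal/mol, are 6.1 kcal/mol apart; the median puts the sum at 14.6 kcal/mol, a distance of 0.9 kcal/mol: within the allowance. The 138 steps counted do not include this step.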